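Question: which bonds change in the step drawn below, and where does this step stand within its class?

In the reactant `COC(OC)/[N:3]=[CH:1]/[CH:6]=[CH:9]\[O:8][SiH:5](C)C`, N3 bears a dimethoxymethyl group and is double-bonded to C1, and O8 bears a silyl group whose Si5 carries two methyl groups and one hydrogen. The product is `COC(OC)[N:3](/[CH:1]=[CH:6]\[CH:9]=[O:8])[SiH:5](C)C`. As drawn, from left to right, this step is a 1,5-shift of a silyl group from oxygen to nitrogen.

The reactant is an imine whose carbon C1 is joined through C6 to an enol silyl ether. Its chain of five atoms runs N3, C1, C6, C9, O8, with double bonds at N3-C1 and C6-C9 and single bonds at C1-C6 and C9-O8. The product is an aldehyde: C9 carries one hydrogen and is double-bonded to O8, which has no other partner. N3 in the product has three neighbours, all joined by single bonds: C1, Si5 and the carbon of the dimethoxymethyl group. New on the product side is N3-Si5, and O8-Si5 is gone: Si5 passes from O8 to N3, taking its two methyl groups and its hydrogen. Along the chain, N3-C1 drops to a single bond, C1-C6 rises to a double bond, C6-C9 drops to a single bond, and C9-O8 rises to a double bond.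

By reaction energy is meant the difference between the reactant and the product, each at its lowest located minimum; the comparison is of electronic energies in the gas phase; the two levels differ in how the energy is computed, not in the structures: the geometries are those of B3LYP-D3(BJ)/def2-SVP. For this step the calculation gives a reaction energy of 1.3 kcal/mol at M06-2X/def2-TZVP and of 0.0 kcal/mol at ωB97M-V/def2-TZVP: the reaction energy shifts by -1.3 kcal/mol. In this class, with 66 steps counted, shifts run from -2.1 kcal/mol to -0.7 kcal/mol in eight cases of ten, with a median of -1.4 kcal/mol; among those counted, this step lies inside that span. As to a further step of the class, its reaction energy at M06-2X/def2-TZVP less 1.4 kcal/mol stands for the one at ωB97M-V/def2-TZVP, allowing 0.7 kcal/mol, that span's farthest reach from its median; what the margin covers is the shift's spread among the counted steps, not the error of either level. Applied to this step, the rule turns 1.3 kcal/mol into -0.1 kcal/mol (less 1.4 kcal/mol); at ωB97M-V/def2-TZVP the calculation gives 0.0 kcal/mol, a gap of 0.1 kcal/mol, inside the margin.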